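`F[C:6]1=[C:3](C2OCCO2)[O:10][C:4](=[O:8])[C:7]1=[O:9]`

The fluorine atom sits on C6 and a dioxolane ring sits on C3, the two ends of the double bond in a five-membered ring. The other ring atoms are C7, a carbonyl carbon with O9 on it, C4, a second carbonyl carbon with O8 on it, and the ring oxygen O10, which joins C4 back to C3. The change as drawn is `F[C:6]1=[C:3](C2OCCO2)[O:10][C:4](=[O:8])[C:7]1=[O:9]>>[O+:8]#[C-:4].F[C:6]([C:3](C1OCCO1)=[O:10])=[C:7]=[O:9]`. The step drawn here, read from left to right, is a loss of carbon monoxide from a furan-2,3-dione to an alpha-oxoketene.

Reading the two sides against each other, two bonds break, O10-C4 and C4-C7, and C4 leaves with O8 as carbon monoxide, with C4-O8 rising to a triple bond. O10-C3 rises to a double bond, and that gives the ketone beside the dioxolane ring. C6-C3 drops to a single bond. C7-C6 rises to a double bond, and the fluorine stays on C6, now part of the ketene unit.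

Anyone who wants to make this ring and keep it has practical questions here. How high is the barrier to this loss of carbon monoxide? How much does that number depend on the level of theory? And how do the two sides compare in energy?

The saddle point and the minima on both sides were optimised at B3LYP-D3(BJ)/def2-SVP in the gas phase, and every other level here is a single-point energy on those structures. For what comes next, unless the sentence names something else, read every energy as electronic energy at B3LYP-D3(BJ)/def2-SVP in the gas phase and every barrier as measured from the reactant at its lowest located minimum. The optimisation level gives the step a barrier of 30.6 kcal/mol in electronic energy above the reactant at its lowest located minimum at B3LYP-D3(BJ)/def2-SVP in the gas phase. A single-point energy at the first of the other two levels comes to a barrier of 30.4 kcal/mol in electronic energy above the reactant at its lowest located minimum at ωB97M-V/def2-TZVP//B3LYP-D3(BJ)/def2-SVP in the gas phase. The second single-point level brings a barrier of 33.2 kcal/mol in electronic energy above the reactant at its lowest located minimum at ωB97X-D/def2-TZVP//B3LYP-D3(BJ)/def2-SVP in the gas phase.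

Now the two sides. Setting the ring against carbon monoxide and the open-chain ketene, the optimisation level has a 24.2 kcal/mol reaction energy in electronic energy between the separate, relaxed molecules of the two sides at B3LYP-D3(BJ)/def2-SVP in the gas phase. The single points on those structures give an 18.0 kcal/mol reaction energy in electronic energy between the separate, relaxed molecules of the two sides at ωB97M-V/def2-TZVP//B3LYP-D3(BJ)/def2-SVP in the gas phase and then a 20.5 kcal/mol reaction energy in electronic energy between the separate, relaxed molecules of the two sides at ωB97X-D/def2-TZVP//B3LYP-D3(BJ)/def2-SVP in the gas phase.

How far does each single-point barrier stand from the one at the optimisation level? Going from B3LYP-D3(BJ)/def2-SVP to ωB97M-V/def2-TZVP//B3LYP-D3(BJ)/def2-SVP, in electronic energy in the gas phase, moves the barrier, counted from the reactant at its lowest located minimum, by 0.2 kcal/mol: the two values count as about the same. Taking the second single-point level in turn, going from B3LYP-D3(BJ)/def2-SVP to ωB97X-D/def2-TZVP//B3LYP-D3(BJ)/def2-SVP, in electronic energy in the gas phase, raises the barrier, counted from the reactant at its lowest located minimum, by 2.6 kcal/mol.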